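Which bonds must be made and broken in `O=[C:6]=[CH:4]Br.COC(C[CH:9]=[O:3])OC>>COC(C[C@@H:9]1[C@@H:4](Br)[C:6](=O)[O:3]1)OC`, and what stands at each reacting atom on the two sides? As drawn, from left to right, this step is a [2+2] cycloaddition of a ketene with a carbonyl compound to a beta-lactone. Two bonds have to be made, C4-C9 and C6-O3, and no atom leaves either molecule. No link between two atoms is broken outright: C4-C6 drops to a single bond, and C9-O3 drops to a single bond. On the left stands bromoketene, in which C6 is the central carbon of the cumulated system, double-bonded to its own oxygen and to C4, while C4 bears one bromine and one hydrogen. Its partner is an aldehyde: C9 is double-bonded to O3 and bears one hydrogen and a methylene group, and that methylene leads to a carbon bearing two methoxy groups and one hydrogen. On the right stands one molecule with a four-membered ring of C4, C6, O3 and C9. There C6 is a carbonyl carbon with its oxygen outside the ring. C4 is a ring carbon with bromine and hydrogen, and C9 is a ring carbon with hydrogen and the methylene chain. C4 and C9 are both stereocentres in the product as drawn, each with its configuration specified. Electronic energies in the gas phase are used throughout; only the level of the energy changes: the geometries are those of B3LYP-D3(BJ)/def2-SVP; a reaction energy is the difference between the separate, relaxed molecules of the two sides. This step's reaction energy is -36.9 kcal/mol at M06-2X/def2-TZVP and -38.6 kcal/mol at ωB97M-V/def2-TZVP; the shift is -1.7 kcal/mol. Among the 383 steps counted for this class, the shift has a median of -1.7 kcal/mol, eight of ten from -2.2 kcal/mol to -1.2 kcal/mol; among those counted, this step lies inside that span. With a further step of this class in hand, take 1.7 kcal/mol off the value at M06-2X/def2-TZVP, and the result estimates its reaction energy at ωB97M-V/def2-TZVP; the margin is 0.5 kcal/mol, that span's farthest reach from its median; the margin is on the shift between the two levels alone, not on how accurate either level is. On this step -36.9 kcal/mol less 1.7 kcal/mol gives -38.6 kcal/mol, which is the value computed at ωB97M-V/def2-TZVP to the tenth.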